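What can be read off before any calculation? The reaction as drawn is `N#Cc1cccc([C:9]#[N+:8][O-:7])c1.C[C:2]#[CH:6]>>C[c:2]1[c:9](-c2cccc(C#N)c2)[n:8][o:7][cH:6]1`. C9 carries an aryl ring with a cyano group and is bonded to N8, which carries O7. In `[CH:6]#[C:2]C`, a methyl group stands on C2 and a hydrogen on C6. The other member uses `[CH:6]#[C:2]OCC`, with an ethoxy group on C2 and the rest unchanged. C9-C2 and O7-C6 are the new bonds, and they close a ring of five atoms. The one change therefore sits directly on a reacting atom, C2.

What should such a change do? The forecaster reasoned that lone-pair donation from the ethoxy oxygen would raise the occupied alkyne orbital and activate the triple bond. The forecaster argued that this orientation would be mismatched for the ethoxy member, with C9 bonding to the carbon that carries the group. The methyl group should be a weak donor with a mild penalty for this orientation, and it should lack the general activation. The forecaster concluded that the activation should mostly outlast the mismatch and that the ethoxy member would have the slightly lower barrier.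

What has to be fixed before any number is the convention: the setting, unless another is named: electronic energy, ωB97M-V/def2-TZVP//B3LYP-D3(BJ)/def2-SVP, the gas phase, with a barrier measured from the separated molecules. The blind forecast that the ethoxy member would have the lower barrier holds: the barrier in electronic energy above the separated molecules at ωB97M-V/def2-TZVP//B3LYP-D3(BJ)/def2-SVP in the gas phase for the methyl member, 16.7 kcal/mol, is higher than that for the ethoxy member, 15.0 kcal/mol. On the size of the gap, the blind forecast of 1.2 kcal/mol for the gap by which the ethoxy member would lie below the other, both barriers taken in electronic energy above the separated molecules at ωB97M-V/def2-TZVP//B3LYP-D3(BJ)/def2-SVP in the gas phase, came out 0.5 kcal/mol too small, which counts as a hit.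

Stated directly, in the calculation the barrier in electronic energy above the separated molecules at ωB97M-V/def2-TZVP//B3LYP-D3(BJ)/def2-SVP in the gas phase of the ethoxy member lies 1.7 kcal/mol below that of the methyl member. Does a second set of energies speak to the same pair? The barrier in electronic energy above the separated molecules at B3LYP-D3(BJ)/def2-SVP in the gas phase for the methyl member, 12.9 kcal/mol, is higher than that for the ethoxy member, 10.3 kcal/mol.

What happens at the transition states themselves? For what comes next, the bond orders are of Wiberg's kind, in the IAO basis and the charges are IAO charges, at B3LYP-D3(BJ)/def2-SVP. How far along the path does each member stand? The transition state is early in both members. The change stands on C2. The next bond to ask about is C9-C2, and then O7-C6. In the methyl member, the computed structure answers directly: at the transition state of the methyl member, C9-C2 and O7-C6 are about equally far along. What can be compared across the pair? The two members are about the same in the share of its change in bond order that C9-C2 has made, the share of its change in bond order that O7-C6 has made, the charge on C9 and the charge on O7, all at the transition state.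

Where does the step end? The reaction energy in electronic energy between the separate, relaxed molecules of the two sides at ωB97M-V/def2-TZVP//B3LYP-D3(BJ)/def2-SVP in the gas phase for the ethoxy member, -89.4 kcal/mol, is lower than that for the methyl member, -83.0 kcal/mol.

That leaves the two alkyne carbons, which the comparison above has yet to cover. On the carbon that bears the varied group, the charge on C2 at the transition state of the ethoxy member, 0.12 e, is more positive than that at the transition state of the methyl member, -0.05 e. At the terminal carbon, the charge on C6 at the transition state of the ethoxy member, -0.28 e, is more negative than that at the transition state of the methyl member, -0.18 e.

Does the barrier go along with the charge on C6?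

In this pair the lower barrier in electronic energy above the separated molecules at ωB97M-V/def2-TZVP//B3LYP-D3(BJ)/def2-SVP in the gas phase goes with the more negative charge on C6 at the transition state.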